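In `C[Si](C)(C)O[c:1]1nc[cH:5][n:2][n:8]1.Br[C:3]#[CH:6]>>C[Si](C)(C)O[c:1]1nc[cH:5][cH:6][c:3]1Br.[N:2]#[N:8]`, the groups at the reacting atoms can be read straight off the drawing: a trimethylsilyloxy group sits on C1 and a bromine sits on C3. As drawn, from left to right, this step is a Diels-Alder reaction of a triazine or pyridazine with an alkyne in which dinitrogen leaves in the same kinetic step. From the saddle point the path followed at this level leads down to the aromatic ring and dinitrogen and passes the bicyclic adduct's geometry without stopping at a minimum. On the left stands `C[Si](C)(C)O[c:1]1nc[cH:5][n:2][n:8]1`, a six-membered ring of three carbons and three nitrogens, with N2 and N8 bonded to each other. C1 carries the oxygen of the trimethylsilyloxy group, and its ring neighbours are N8 and an unlabelled nitrogen. C5 carries a hydrogen, and its ring neighbours are N2 and an unlabelled carbon. The partner, `[CH:6]#[C:3]Br`, is an alkyne of two carbons: C3 carries the bromine and C6 carries a hydrogen. On the right stand `C[Si](C)(C)O[c:1]1nc[cH:5][cH:6][c:3]1Br`, a pyridine, and `[N:2]#[N:8]`, dinitrogen. C1-C3 is a new bond of the pyridine, and C5-C6 is another new bond. C1-N8 breaks, and N2-C5 breaks. N8-N2 ends as the triple bond of dinitrogen. C3-C6, a triple bond in the alkyne, ends as a ring bond of the pyridine. In that ring, C1 with its oxygen is bonded to C3 with its bromine, and C5 and C6 carry one hydrogen each. Both levels are run on one set of geometries, from B3LYP-D3(BJ)/def2-SVP; a reaction energy is the difference between the separate, relaxed molecules of the two sides; the energies are electronic, in the gas phase. At B3LYP/def2-SVP this step's reaction energy is -100.2 kcal/mol; at B3LYP-D3(BJ)/def2-SVP it is -103.5 kcal/mol: the reaction energy shifts by -3.3 kcal/mol. Within the class, over 156 counted steps, shifts run from -5.6 kcal/mol to -2.8 kcal/mol in eight cases of ten, with a median of -3.9 kcal/mol; this step, one of those counted, lies inside that span. For a further step of this class, take 3.9 kcal/mol off its reaction energy at B3LYP/def2-SVP to estimate the one at B3LYP-D3(BJ)/def2-SVP, with a margin of 1.7 kcal/mol (how far the span above reaches from its median); it is the shift's spread that the margin measures: how near either level comes to the true value is another matter. On this step: -100.2 kcal/mol less 3.9 kcal/mol gives -104.1 kcal/mol; at B3LYP-D3(BJ)/def2-SVP the calculation gives -103.5 kcal/mol; 0.6 kcal/mol apart, inside the margin.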